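`C[C:10](=[O:9])[C:8](c1ccncc1)=[C:2]=[O:1].[CH:5]#[CH:3]`

Next to the central ketene carbon C2 stands C8, and C8 bears a pyridyl ring and an acetyl group, with C10 as its carbonyl carbon and O9 as its carbonyl oxygen. The oxygen O1 sits on C2, a methyl group sits on C10, and the alkyne carbons C3 and C5 each carry one hydrogen. The step as drawn is `C[C:10](=[O:9])[C:8](c1ccncc1)=[C:2]=[O:1].[CH:5]#[CH:3]>>C[c:10]1[o:9][cH:5][cH:3][c:2](=[O:1])[c:8]1-c1ccncc1`. The step drawn here, read from left to right, is a [4+2] cycloaddition of an alpha-oxoketene with an alkyne to a 4H-pyran-4-one. Two bonds form: O9-C5 and C2-C3. O1 stays on C2, and C3 and C5 remain bonded to each other. The product `Cc1occc(=O)c1-c1ccncc1` holds a six-membered ring.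

The forecaster reasoned that C2 would be the natural first point of attack, since the carbonyl group and the pyridyl ring would pull electron density away from it. It reasoned that O9 would be only weakly nucleophilic toward an unactivated alkyne carbon. C2-C3 should then develop first, and O9 should reach across to C5 only once density displaced from the ketene had made it nucleophilic. Such a path was expected to run in two stages under one saddle point. The forecaster judged the alkyne a poor partner, and it expected this to push the barrier up. Because the transition state would mainly concern the first bond, the saddle point should sit at a central degree of progress.

For the path, energies are given in electronic energy at B3LYP-D3(BJ)/def2-SVP in the gas phase, unless something else is named, and a barrier is counted from the complex of the two partners. The bond orders are of Wiberg's kind, in the IAO basis. Where does the transition state lie? The transition state lies at 32% of the stretch of the path in which the bonds change. The bonds to look at there are O9-C5 and C2-C3: at 32% of the stretch of the path in which the bonds change the electronic energy at B3LYP-D3(BJ)/def2-SVP in the gas phase is 20.3 kcal/mol above the complex of the two partners, with O9-C5 at 2.18 Å (bond order 0.19), C2-C3 at 2.07 Å (0.33). For the height of this saddle point, the calculation gives a 26.3 kcal/mol barrier in electronic energy above the complex of the two partners at ωB97M-V/def2-TZVP//B3LYP-D3(BJ)/def2-SVP in the gas phase. The path's own figure is a 20.3 kcal/mol barrier in electronic energy above the complex of the two partners at B3LYP-D3(BJ)/def2-SVP in the gas phase. The blind forecast of 27.0 kcal/mol for the barrier in electronic energy above the complex of the two partners at B3LYP-D3(BJ)/def2-SVP in the gas phase was 6.7 kcal/mol too high. On the position of the saddle point, the blind forecast that the transition state would be central does not hold: the two forming bonds have made 24% of their change in bond order at the transition state, on average: by that measure (under 40% early, over 60% late) it is early; where it lies on the way, in per cent of the stretch, is another measure.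

Do the two new bonds change together or one after the other? O9-C5 reaches half of its change at 56% of the stretch of the path in which the bonds change, and C2-C3 reaches half of its change at 45% of that stretch. The blind forecast that C2-C3 would change before O9-C5 along the path has the numbers leaning its way: they put C2-C3 ahead, though not by enough on every measure for a firm call. Turning to the shape of the path: the forecast that the path would run in two stages does not hold: the path has a single stage.

Then O9-C5 and C2-C3 appear again: at 98% of the stretch of the path in which the bonds change the electronic energy at B3LYP-D3(BJ)/def2-SVP in the gas phase is 45.8 kcal/mol below the complex of the two partners, with O9-C5 at 1.45 Å (bond order 1.01), C2-C3 at 1.50 Å (1.02). At 98% of that stretch the path is not yet at its end: the energy there lies 16.6 kcal/mol above the minimum at the product end of the path. The whole step has a reaction energy in electronic energy between the minima at the two ends of the path at B3LYP-D3(BJ)/def2-SVP in the gas phase that comes to -62.4 kcal/mol.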